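`C[SiH:5](C)[C:3](c1cc(F)cc(F)c1)=[O:2]`

I start at silicon. Si5 carries two methyl groups and one hydrogen, and it is bonded to C3. C3 is a carbonyl carbon, joined to O2 by a double bond. C3 also bears a phenyl ring with a fluorine at each meta position.

The reaction as drawn is `C[SiH:5](C)[C:3](c1cc(F)cc(F)c1)=[O:2]>>C[SiH:5](C)[O:2][C:3]c1cc(F)cc(F)c1`.

As drawn, from left to right, this step is a 1,2-shift of silicon from carbon to oxygen in an acylsilane.

Si5-O2 forms and Si5-C3 breaks. C3-O2 drops to a single bond. On the right, C3 has two bonds: one to O2 and one to the ring.

What should all this cost? The forecaster reasoned that silicon would prefer oxygen over carbon. The new Si5-O2 bond should then pay back part of the price. The forecaster judged that price to be the loss of a carbon-oxygen double bond and the making of a divalent carbon. Lone pairs on O2 and the aryl ring should ease that carbon. The forecaster expected an uphill step all the same. It pictured one concerted migration. It expected the Si5-C3 bond to stretch strongly at the saddle point. Silicon should only begin to bind O2 there. The forecaster expected the barrier to lie above the product.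

Now I need energies. Unless something else is named, barriers are counted from the reactant at its lowest located minimum and given in electronic energy, in the gas phase, at ωB97M-V/def2-TZVP//B3LYP-D3(BJ)/def2-SVP.

The calculation puts the saddle point at a 29.9 kcal/mol barrier above the reactant at its lowest located minimum, in electronic energy at ωB97M-V/def2-TZVP//B3LYP-D3(BJ)/def2-SVP in the gas phase.

The blind forecast of 34.0 kcal/mol for the barrier in electronic energy above the reactant at its lowest located minimum at ωB97M-V/def2-TZVP//B3LYP-D3(BJ)/def2-SVP in the gas phase turned out 4.1 kcal/mol too high.

I commit to that as my starting number and go through the kinds of energy. Zero-point energy comes next, and I get a 28.9 kcal/mol barrier above the reactant at its lowest located minimum, in electronic energy with zero-point energy at ωB97M-V/def2-TZVP//B3LYP-D3(BJ)/def2-SVP in the gas phase. Enthalpy brings a 28.6 kcal/mol barrier above the reactant at its lowest located minimum, in enthalpy at ωB97M-V/def2-TZVP//B3LYP-D3(BJ)/def2-SVP in the gas phase.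

The activation term that enters a rate expression is the gap between the saddle point and the reactant minimum at a given temperature, heat and disorder both counted. The harmonic treatment gives a 29.6 kcal/mol barrier above the reactant at its lowest located minimum, in free energy (harmonic, 1 atm) at ωB97M-V/def2-TZVP//B3LYP-D3(BJ)/def2-SVP in the gas phase. With the low modes handled separately I have a 29.4 kcal/mol barrier above the reactant at its lowest located minimum, in free energy (low modes after Grimme, 1 atm) at ωB97M-V/def2-TZVP//B3LYP-D3(BJ)/def2-SVP in the gas phase. Then the standard state changes. The harmonic route now shows a 29.6 kcal/mol barrier above the reactant at its lowest located minimum, in free energy (harmonic, 1 M) at ωB97M-V/def2-TZVP//B3LYP-D3(BJ)/def2-SVP in the gas phase. The low-mode route shows a 29.4 kcal/mol barrier above the reactant at its lowest located minimum, in free energy (low modes after Grimme, 1 M) at ωB97M-V/def2-TZVP//B3LYP-D3(BJ)/def2-SVP in the gas phase.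

I check the same comparison on the geometry's own level. There, going from electronic energy to enthalpy at B3LYP-D3(BJ)/def2-SVP in the gas phase lowers the barrier, counted from the reactant at its lowest located minimum, by 1.3 kcal/mol. Likewise, going from electronic energy to free energy (harmonic, 1 atm) at B3LYP-D3(BJ)/def2-SVP in the gas phase moves the barrier, counted from the reactant at its lowest located minimum, by 0.3 kcal/mol: the two values count as about the same.

Next I keep the geometries and change the level. One set of structures, the saddle point and the minima on both sides as optimised at B3LYP-D3(BJ)/def2-SVP, gives a barrier in electronic energy above the reactant at its lowest located minimum in the gas phase of 36.8 kcal/mol at B3LYP-D3(BJ)/def2-SVP, 32.9 kcal/mol at B3LYP/6-31G(d), 32.4 kcal/mol at PBE0-D3(BJ)/def2-TZVP and 29.9 kcal/mol at ωB97M-V/def2-TZVP.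

I take two shifts in turn. Set against B3LYP-D3(BJ)/def2-SVP, B3LYP/6-31G(d)//B3LYP-D3(BJ)/def2-SVP lowers the barrier, counted from the reactant at its lowest located minimum, by 3.9 kcal/mol; both barriers are in electronic energy in the gas phase. Next, set against B3LYP-D3(BJ)/def2-SVP, PBE0-D3(BJ)/def2-TZVP//B3LYP-D3(BJ)/def2-SVP lowers the barrier, counted from the reactant at its lowest located minimum, by 4.4 kcal/mol; both barriers are in electronic energy in the gas phase.

Where does the step lead?

I find a reaction energy that comes to 24.1 kcal/mol between the minima at the two ends of the path, in electronic energy at ωB97M-V/def2-TZVP//B3LYP-D3(BJ)/def2-SVP in the gas phase.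

I also have a reaction energy that comes to 24.1 kcal/mol between the reactant and the product, each at its lowest located minimum, in electronic energy at ωB97M-V/def2-TZVP//B3LYP-D3(BJ)/def2-SVP in the gas phase.

I then read a reaction energy that comes to 30.6 kcal/mol between the minima at the two ends of the path, in electronic energy at B3LYP-D3(BJ)/def2-SVP in the gas phase.

The blind forecast of 18.0 kcal/mol for the reaction energy in electronic energy between the reactant and the product, each at its lowest located minimum at ωB97M-V/def2-TZVP//B3LYP-D3(BJ)/def2-SVP in the gas phase turned out 6.1 kcal/mol too low.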